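Let's start with the ring of five reacting atoms at the transition state of this reaction: `c1ccc([N-:1][N+:8]#[CH:6])cc1.c1coc([CH:2]=[O:3])n1>>c1ccc([N:1]2[N:8]=[CH:6][O:3][C@@H:2]2c2ncco2)cc1`. Which atoms are they? Follow the ring round and you meet C6, N8, N1, C2 and O3, and then C6 again.

Take the left-hand partner, `[CH:6]#[N+:8][N-:1]c1ccccc1`, atom by atom. It holds a chain of three atoms, with a phenyl group on N1. N1 carries a formal negative charge and N8 a formal positive charge. C6, at the other end of the chain, carries one hydrogen and is joined to N8 by a triple bond.

Now the right-hand partner, `[O:3]=[CH:2]c1ncco1`, an aldehyde. C2 is the carbonyl carbon and O3 is its oxygen. C2 also carries a hydrogen and an oxazole ring, attached at the ring carbon that stands between the ring's oxygen and its nitrogen.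

What can you read off the product, `[CH:6]1=[N:8][N:1](c2ccccc2)[C@@H:2](c2ncco2)[O:3]1`? C6 is bonded to O3, and N1 is bonded to C2. So each end of the chain finds one atom of the carbonyl group, and C6-O3 and N1-C2 form in the same step: two new bonds, one at each end. What becomes of the old bonds? O3-C2 drops to a single bond. C6-N8 drops to a double bond, and C6 keeps its hydrogen. The drawn product carries no formal charges, and N1 has three single bonds, to the phenyl group, to N8 and to C2. C2 now holds four different groups: hydrogen, the oxazole ring, O3 and N1. So C2 is a stereocentre. And the phenyl group and the oxazole ring? As drawn, neither changes a bond of its own.

You have the structures, so ask the next question: how high is the barrier of this step? Each number in a solvent rests on single points at the gas-phase geometries, in electronic energy at B3LYP-D3(BJ)/def2-SVP, and is set against the gas phase; the barrier is counted from the complex of the two partners; up to 0.5 kcal/mol counts as about the same. For this step the calculation gives a barrier of 8.9 kcal/mol in the gas phase. For acetonitrile, the conductor-like model raises the barrier by 1.0 kcal/mol; SMD raises it by 0.7 kcal/mol. For toluene, the conductor-like model raises the barrier by 0.5 kcal/mol; SMD raises it by 0.3 kcal/mol: both count as about the same as in the gas phase. Between the two solvents in the conductor-like model the barrier differs by 0.5 kcal/mol, which counts as about the same. Charges are IAO charges. The labelled atoms are C6, N8 and N1 of the chain and C2 and O3 of the aldehyde; at them C6-O3 and N1-C2 form, O3-C2 drops to a single bond and C6-N8 drops to a double bond. Signs aside, the labelled atoms bear 0.31 e less charge at the transition state than at the reactant end of the path. Of every 100 steps computed alike whose labelled atoms bear over 0.10 e less charge, signs aside, at the transition state, acetonitrile in the conductor-like model lowers the barrier in 31, leaves it about the same in 35 and raises it in 34: this step is one of the 34 with the higher barrier; in SMD acetonitrile raises this step's barrier.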